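We start at the reactant end of the path and put the whole step on the board as drawn: `CO[C:9](=[CH2:3])[CH-:7][N+:2]#[C:6]c1cccc(Cl)c1>>CO[C:9]1=[CH:7][N:2]=[C:6](c2cccc(Cl)c2)[CH2:3]1`. As drawn, from left to right, this step is a 1,5-electrocyclisation of a C-vinyl nitrile ylide.

Let us read the left side atom by atom. C9 carries the methoxy group and is double-bonded to C3, a methylene end. C9 is also bonded to C7, which carries one hydrogen and the formal negative charge. C7 is bonded to N2, which carries the formal positive charge, and N2 is triple-bonded to C6. C6 holds the aryl ring, which has a chlorine in the meta position. So the chain runs C3, C9, C7, N2, C6, and its two ends are C3 and C6.

The product on the right is neutral and holds a five-membered ring. That ring runs from C3 through C9, C7, N2 and C6 back to C3. The methoxy group stays on C9 and the aryl ring stays on C6.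

As drawn, one bond forms, C6-C3, and it closes the ring. C7-C9 rises to a double bond and C9-C3 drops to a single bond. C6-N2 is drawn triple on the left and double on the right.

Two conventions go on the board now. By bond order is meant the Wiberg bond order in the IAO basis, by charge the IAO charge. Unless something else is named, an energy here is an electronic energy at B3LYP-D3(BJ)/def2-SVP in the gas phase and a barrier is counted from the minimum at the reactant end of the path.

We look at the distance between C6 and C3. 25% into the stretch of the path in which the bonds change, the electronic energy at B3LYP-D3(BJ)/def2-SVP in the gas phase stands at 12.2 kcal/mol above the minimum at the reactant end of the path; C6-C3 is 2.50 Å long (bond order 0.25).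

Where does the transition state lie? The transition state comes at 30% of the stretch of the path in which the bonds change.

How high does it stand? The calculation gives a barrier that comes to 12.3 kcal/mol in electronic energy above the minimum at the reactant end of the path at B3LYP-D3(BJ)/def2-SVP in the gas phase. Right beside it stands a barrier that comes to 11.2 kcal/mol in electronic energy above the minimum at the reactant end of the path at ωB97M-V/def2-TZVP//B3LYP-D3(BJ)/def2-SVP in the gas phase.

How far has C6-C3 come at the transition state? Early or late is judged here by the bond order: the forming bond has come 25% of its way at the transition state (early under 40%, late over 60%), which makes it early; the place on the way, in per cent of the stretch, is a second measure. Along the path the bonds change in one stage.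

Where along the stretch is C6-C3 half changed? C6-C3 is half changed at 50% of the stretch of the path in which the bonds change.

Beyond the transition state we look at C6-C3 once more. 99% into the stretch of the path in which the bonds change, the electronic energy at B3LYP-D3(BJ)/def2-SVP in the gas phase stands at 23.5 kcal/mol below the minimum at the reactant end of the path; C6-C3 is 1.65 Å long (bond order 0.95). At 99% of that stretch the path is not yet at its end: the energy there lies 16.5 kcal/mol above the minimum at the product end of the path. For the whole step we have a reaction energy of -40.0 kcal/mol in electronic energy between the minima at the two ends of the path at B3LYP-D3(BJ)/def2-SVP in the gas phase.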